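Look at what sits on the reacting atoms. In `C[CH2:6][OH:9]` you have C6 carrying a methyl group, the hydrogen H6 and the oxygen O9, and O9 carries the hydrogen H9. In `FC[CH:8]=[O:1]` you have C8 doubly bonded to O1, with a fluoromethyl group on it. Here is the step as drawn: `C[CH2:6][OH:9].FC[CH:8]=[O:1]>>C[CH:6]=[O:9].FC[CH2:8][OH:1]`. The step drawn here, read from left to right, is an uncatalysed transfer of two hydrogens from an alcohol to a carbonyl group. So what must change? H6-C8 and H9-O1 form, while H6-C6 and O9-H9 break. C6-O9 rises to a double bond and C8-O1 drops to a single bond.

What would you expect from these structures? The forecaster reasoned that the fluorine would make C8 a better hydride acceptor and O1 a poorer proton acceptor. It expected the proton shift to lag behind the hydride shift. H6-C6 should be substantially broken at the transition state, and H9 should then pass from O9 to O1 in an easier phase. Such a lag should give a path in two stages. The forecaster assumed that no metal or acid would polarize the carbonyl and that the fluorine would lower the barrier somewhat. The forecaster judged the transition state central because the reaction should be only modestly downhill.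

Now walk along the path in the calculation. Unless something else is named, an energy here is an electronic energy at B3LYP-D3(BJ)/def2-SVP in the gas phase and a barrier is counted from the complex of the two partners. The bond orders are of Wiberg's kind, in the IAO basis and the charges are IAO charges. Where does the transition state lie? 47% of the stretch of the path in which the bonds change lies before the transition state. Keep your eye on H6 between C6 and C8 and on H9 between O9 and O1: 47% into the stretch of the path in which the bonds change, the electronic energy at B3LYP-D3(BJ)/def2-SVP in the gas phase stands at 25.5 kcal/mol above the complex of the two partners; H6-C8 is 1.33 Å long (bond order 0.47), H9-O1 is 1.23 Å long (0.40), H6-C6 is 1.35 Å long (0.45), O9-H9 is 1.16 Å long (0.47). The blind forecast that the transition state would be central holds: judged by how far the bond changes have come at the transition state, 48% on average (under 40% early, over 60% late), the transition state is central; the per cent of the stretch says where it lies on the way, which is another measure.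

And do the bonds change together or one after the other? The blind forecast that H6-C6 would change before O9-H9 along the path does not hold: along the path H6-C6 and O9-H9 change together. For the two bonds that break, H6-C6 has made half of its change by 46% of the stretch of the path in which the bonds change, and O9-H9 has made half of its change by 49% of that stretch. For the two that form, H6-C8 has made half of its change by 47% of that stretch, and H9-O1 has made half of its change by 49% of that stretch. What of the overall shape of the path? The blind forecast that the path would run in two stages does not hold: the path has a single stage.

How high is the climb? The calculation gives a barrier of 31.8 kcal/mol above the complex of the two partners, in electronic energy at ωB97M-V/def2-TZVP//B3LYP-D3(BJ)/def2-SVP in the gas phase. For the path itself you have a barrier of 25.5 kcal/mol above the complex of the two partners, in electronic energy at B3LYP-D3(BJ)/def2-SVP in the gas phase. The blind forecast of 32.0 kcal/mol for the barrier in electronic energy above the complex of the two partners at B3LYP-D3(BJ)/def2-SVP in the gas phase proved 6.5 kcal/mol too high.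

Now turn to H6-C8 and H9-O1 once more, and to the bonds that H6 and H9 leave: 95% into the stretch of the path in which the bonds change, the electronic energy at B3LYP-D3(BJ)/def2-SVP in the gas phase stands at 3.7 kcal/mol above the complex of the two partners; H6-C8 is 1.11 Å long (bond order 0.90), H9-O1 is 0.98 Å long (0.77), H6-C6 is 1.98 Å long (0.04), O9-H9 is 1.66 Å long (0.10). The path goes on beyond the point at 95% of that stretch: the energy there is still 7.4 kcal/mol above the minimum at the product end of the path. Last comes a reaction energy of -3.7 kcal/mol between the minima at the two ends of the path, in electronic energy at B3LYP-D3(BJ)/def2-SVP in the gas phase.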